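Start with the frontier orbitals of the two molecules in front of you: partner A is `N#CCC[C:1][F:5]`, which bears C1 and F5, and partner B is `CC[SiH3:6]`, which bears H6 and Si6. Partner A has the HOMO of partner A at -6.8 eV at B3LYP-D3(BJ)/def2-SVP and the LUMO of partner A at -2.7 eV at B3LYP-D3(BJ)/def2-SVP. Partner B has the HOMO of partner B at -8.3 eV at B3LYP-D3(BJ)/def2-SVP and the LUMO of partner B at 1.0 eV at B3LYP-D3(BJ)/def2-SVP. Which pairing deserves your attention? Set each filled frontier orbital against the empty one of the other partner, and the gap from the HOMO of partner A to the LUMO of partner B at B3LYP-D3(BJ)/def2-SVP, 7.8 eV, is larger than the gap from the HOMO of partner B to the LUMO of partner A at B3LYP-D3(BJ)/def2-SVP, 5.6 eV.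

Now write the whole step down: `N#CCC[C:1][F:5].CC[SiH3:6]>>CC[SiH2:6][C@H:1](CCC#N)[F:5]`. The step drawn here, read from left to right, is an insertion of a singlet carbene into the Si-H bond of a hydrosilane.

Read the drawing with me. C1 has two neighbours, F5 and a methylene carbon, and that carbon starts a chain of two methylene groups ending in the cyano group. Si6 carries an ethyl group, two hydrogens that stay put, and H6. What has to change? C1-Si6 forms, C1-H6 forms, and Si6-H6 breaks, so two bonds form and one breaks, all at C1 and its silicon partner. In the product, C1 holds Si6, the former H6, F5 and the chain. That leaves you several open questions. How far apart are these atoms at the saddle point? How far has each bond come? Which partner gives electrons? What does it cost to bend each partner into shape?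

Go to the transition state, a saddle point with a single imaginary frequency of 139i cm-1. Its geometry has C1-Si6 at 2.56 Å and C1-H6 at 1.94 Å and Si6-H6 at 1.52 Å at the transition state. Compare the breaking bond on the starting side, with Si6-H6 measuring 1.49 Å at the reactant end of the path. Now look at the other end, which has C1-Si6 measuring 1.92 Å at the product end of the path and C1-H6 measuring 1.11 Å.

How far has each bond come, then? Here, charges are IAO charges and bond orders are Wiberg bond orders in the IAO basis, at B3LYP-D3(BJ)/def2-SVP. The saddle point has a bond order of 0.22 for C1-Si6 at the transition state, a bond order of 0.17 for C1-H6 and a bond order of 0.77 for Si6-H6. C1-Si6 stands at 22% of its change in bond order, and C1-H6 stands at 17% of its change in bond order. Si6-H6 stands at 18% of its change in bond order. What about the hydrogen in transit? At the transition state, Si6-H6 and C1-H6 are about equally far along. On average the three forming and breaking bonds stand at 19% of their change in bond order at the transition state, and the transition state is early. And the bond to fluorine? The same structure has a bond order of 1.11 for C1-F5 at the transition state.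

Which way do the electrons go? Partner B has given up 0.08 e of charge at the transition state, and partner A has taken up 0.08 e of charge at the transition state.

You are ready for energies now. For these, the level is ωB97X-D/def2-TZVP//B3LYP-D3(BJ)/def2-SVP in the gas phase, the energies are given in electronic energy and a barrier is counted from the complex of the two partners, unless something else is named. What does the bending cost? The electronic distortion energy of partner A at B3LYP-D3(BJ)/def2-SVP in the gas phase, 1.3 kcal/mol, and that of partner B, 1.6 kcal/mol, are about the same. On the other side of the ledger stands an electronic interaction energy of -6.1 kcal/mol between the two distorted partners at the transition state at B3LYP-D3(BJ)/def2-SVP in the gas phase.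

How high is the barrier? The calculation gives a barrier of 2.2 kcal/mol at ωB97X-D/def2-TZVP//B3LYP-D3(BJ)/def2-SVP in the gas phase, in electronic energy, above the complex of the two partners. And where does the step end? The path finishes with a -79.1 kcal/mol reaction energy at ωB97X-D/def2-TZVP//B3LYP-D3(BJ)/def2-SVP in the gas phase, in electronic energy, between the minima at the two ends of the path.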